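What the forecaster could see is what we draw on the board now: `c1nc(N2CCC(CC2)C[N:9]([C@@H](/C=C/c2ccccc2)CO)CCC[CH2:6][Br:5])ncc1C(=O)NO>>c1c(cnc(N2CCC(C[N+:9]3([C@@H](/C=C/c4ccccc4)CO)CCC[CH2:6]3)CC2)n1)C(=O)NO.[Br-:5]`. It had the structures, the bonds that change and what was being asked. What it could not see is any number from the calculation, so we keep every energy and distance off the board for the moment.

The drawing shows a cyclisation in which an amine drives out bromide from its own chain.

Let us read the drawing first. In the reactant N9 carries a four-carbon chain, and the terminal carbon of that chain, C6, carries Br5. The product holds a five-membered ring around a positively charged nitrogen, and bromide stands beside it as an anion.

Now the forecaster's thinking. The forecaster reasoned that charges would separate in this step with nothing around the molecule to shield them, which should make the step costly. It reasoned that bromide should leave readily from a primary carbon and that the tether would bring the nitrogen close. The forecaster expected the hydroxyl group to help the departing bromide. It thought that the ammonium centre would keep the ion pair together. It also assumed that some internal stabilisation of the reactant might have to be given up. The forecaster concluded that the cost would be lowered but would remain. For the transition state it expected C6-Br5 to be strongly stretched. It expected N9-C6 to be longer there than in the product.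

Now we turn to the calculation.

The source of energies and geometries is OrbMol v2, which is a neural network potential. For the energies, the measure is gas-phase electronic energy, from the reactant-side minimum, if nothing else is said.

Closing the ring costs a 29.7 kcal/mol barrier. The blind guess of 21.0 kcal/mol for the barrier came out 8.7 kcal/mol too low. Next on the board comes a reaction energy of 7.6 kcal/mol between the minima at either end, with the products still together as an ion pair. The path started from a single initial conformer.

We also want bond orders beside the distances, and GFN2-xTB provided the bond orders, of Wiberg's kind. Take the new bond. The optimised product has N9-C6 at 1.51 Å at the end of the path, and the saddle point shows N9-C6 at 2.06 Å in the transition structure. The forecast of 2.10 Å for N9-C6 was 0.04 Å too long. We write beside it N9-C6 with a bond order of 0.31.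

The bond to bromine gets the same treatment. Here we note C6-Br5 with a bond order of 0.57. The reactant has C6-Br5 measuring 1.95 Å at the reactant end, and the saddle point shows a C6-Br5 length of 2.47 Å in the transition state. The forecast of 2.50 Å for C6-Br5 proved 0.03 Å too long. The potential approximates ωB97M-V/def2-TZVPD. The uphill reaction energy belongs to the gas phase. A polar solvent stabilises the ammonium and bromide ions, and there such a ring closure runs downhill.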